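Which bonds change in the step `C[C:7]#[N+:1][N-:5]/[C:4](C)=[N:3]/C1OCCO1>>C[c:7]1[n:1][n:5][c:4](C)[n:3]1C1OCCO1`, and what does its barrier come to in each of two calculations on one set of geometries? The step drawn here, read from left to right, is a ring closure of an N-imidoyl nitrile imine to a 4H-1,2,4-triazole.

One bond has to be made, C7-N3, and none has to be broken outright; the other changes are changes of order. C7-N1, a triple bond in the reactant, drops to a double bond. N5-C4, a single bond, rises to a double bond. C4-N3, a double bond, drops to a single bond. The open chain of the reactant runs from C7 through N1 and N5 to C4 and on to N3, so its two ends, C7 and N3, are the atoms that meet. N1 carries the formal positive charge and N5 the formal negative charge. C7 and C4 each bear a methyl group, and N3 bears a dioxolane ring, five-membered with two oxygens, joined through the carbon between them. The product has a new five-membered ring of C7, N1, N5, C4 and N3 and carries no formal charges. N3 now bears C7, C4 and the dioxolane carbon.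

The geometries come from B3LYP-D3(BJ)/def2-SVP; the barriers, electronic energies in the gas phase, count from the reactant at its lowest located minimum. From B3LYP/def2-SVP to B3LYP-D3(BJ)/def2-SVP this step's barrier goes from 5.8 kcal/mol to 4.3 kcal/mol: by -1.5 kcal/mol. Computed alike, 65 steps of its class show a median move of -1.5 kcal/mol; eight of ten are found in the span from -1.7 kcal/mol to -1.1 kcal/mol: this step lies inside that span. The B3LYP-D3(BJ)/def2-SVP barrier of a next step computed alike is estimated from its B3LYP/def2-SVP barrier by adding the class's median, and 0.4 kcal/mol is the allowance: it held in eight of ten or more of these steps. On this step itself the barrier at B3LYP/def2-SVP lies 1.5 kcal/mol from the one at B3LYP-D3(BJ)/def2-SVP; the median added brings it to 4.3 kcal/mol, 0.0 kcal/mol away: within the allowance. The 65 steps counted include this step.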